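What happens when this phenyl-substituted pyrone meets an alkyne that carries an alcohol, and how high is the barrier of the step?

Start from what is drawn, the groups on and next to the reacting atoms: `O=c1o[c:7](-c2ccccc2)[cH:3][cH:5][cH:1]1.OC[C:6]#[CH:9]>>O=C1O[C@@:7]2(c3ccccc3)[CH:3]=[CH:5][C@@H:1]1[C:6](CO)=[CH:9]2`. As drawn, from left to right, this step is a Diels-Alder reaction of a 2-pyrone with an alkyne.

The pyrone `O=c1[cH:1][cH:5][cH:3][c:7](-c2ccccc2)o1` is a six-membered ring of five carbons and one oxygen. The atoms C1, C5, C3 and C7 run in a row along that ring. C7 carries the phenyl group and is bonded to the ring oxygen. C1 carries a hydrogen and is bonded to the carbonyl carbon. C3 and C5 each carry a hydrogen. The ring oxygen and the carbonyl carbon are bonded to each other and complete the ring between C7 and C1.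

The alkyne `[CH:9]#[C:6]CO` has its triple bond between C6 and C9. C9 carries a hydrogen, and C6 carries the hydroxymethyl group.

Two bonds form: C1-C6 joins the carbon beside the carbonyl group to the alkyne carbon with the hydroxymethyl group, and C7-C9 joins the phenyl-bearing carbon to the alkyne carbon with the hydrogen. In the same step, C5-C3 rises to a double bond, C1-C5 and C3-C7 each drop to a single bond, and C6-C9 drops to a double bond.

The product `O=C1O[C@@:7]2(c3ccccc3)[CH:3]=[CH:5][C@@H:1]1[C:6](CO)=[CH:9]2` holds a new six-membered ring made of carbons alone. The carbonyl carbon and the oxygen now bridge that ring between C1 and C7. C1 bears a hydrogen, the carbonyl carbon, C5 and C6, and C7 bears the phenyl group, the oxygen, C3 and C9.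

Electronic energies in the gas phase, barriers from the separated molecules; both levels on geometries from B3LYP-D3(BJ)/def2-SVP. The barrier of this step: 28.0 kcal/mol at B3LYP/def2-SVP; 18.0 kcal/mol at B3LYP-D3(BJ)/def2-SVP; the move, -10.0 kcal/mol. That move has a median of -10.0 kcal/mol in its class (77 steps computed alike) and runs from -11.0 kcal/mol to -8.9 kcal/mol in eight of ten: this step lies inside that span. For a next step of this class computed alike: add the class's median to the barrier at B3LYP/def2-SVP and allow for 1.1 kcal/mol: in eight of ten or more of these steps the sum lay that near the barrier at B3LYP-D3(BJ)/def2-SVP. For this step too the sum came within the allowance: 18.0 kcal/mol, 0.0 kcal/mol from its barrier at B3LYP-D3(BJ)/def2-SVP; with nothing added the two barriers lie 10.0 kcal/mol apart; this step is itself among the 77 steps counted.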